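A forecaster was shown only the drawn structures, the bonds that change, and the method; no length, bond order or energy was available to it. The reactants are formaldehyde, `[O:5]=[CH2:4]`, and a vinyl-substituted nitrogen compound, `C=[CH:2][N:6](N)OC`. In the second reactant N6 carries three groups: the vinyl carbon C2, an amino group and a methoxy group. The product is a single molecule, `C=[CH:2][O:5][CH2:4][N:6](N)OC`. Comparing the two sides shows what must change. C4-N6 forms, C2-O5 forms, and N6-C2 breaks. C4-O5, drawn double in formaldehyde, drops to a single bond in the product. The reacting atoms C2, O5, C4 and N6 form a ring of four atoms at the transition state.

The forecaster reasoned that an exchange inside so small a ring is constrained by its orbitals and should cost much energy. It thought that the amino and methoxy groups pull electron density away from N6, so that its lone pair could lend only weak support at the formaldehyde carbon. The forecaster argued that the vinyl group would help no better, since the bond to be cut was thought to be a strong bond to an unsaturated carbon. On these reasons the barrier was expected to exceed that of a polar addition. For the energy balance the forecaster pictured a trade of one carbon-nitrogen bond for another and of a pi bond for a sigma bond, with some conjugation expected in the vinyl ether. It reasoned that the thermodynamic push would be weak, so the transition state should be central. The forming C2-O5 and the breaking N6-C2 were both expected to be stretched to roughly equal distances.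

Bond orders (Wiberg, IAO basis) and IAO charges are ours, at B3LYP-D3(BJ)/def2-SVP on the geometries of the RGD1 data set. The saddle point and the energies are that set's own: electronic energies at B3LYP-D3/TZVP in the gas phase, each side as the set optimised it, each molecule on its own. The set assigned the saddle point to this reaction with a trained classifier, and it reports no path followed from it at a DFT level.

The geometry of the four-membered ring comes before the energies. For the new carbon-oxygen contact the optimised saddle point has C2-O5 at 1.82 Å at the transition state; the forecast of 1.98 Å for C2-O5 came out 0.16 Å too long. The bond from nitrogen to the vinyl carbon appears as N6-C2 at 1.77 Å. The forecast of 1.95 Å for N6-C2 came out 0.18 Å too long. The third side of the ring, from the methylene carbon to nitrogen, is found with C4-N6 at 1.51 Å and a bond order of 0.88 for C4-N6. The former carbonyl bond has a bond order of 1.09 for C4-O5.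

The next question is how far each bond has come between the reactant picture and the product picture. In shares of the change, C4-N6 has made 89% of its change in bond order at the transition state, and C2-O5 has made 47% of its change in bond order. For the breaking bond, N6-C2 has made 48% of its change in bond order. At the transition state, C4-N6 is further along than C2-O5, while N6-C2 and C2-O5 are about equally far along at the transition state. On average the three forming and breaking bonds stand at 61% of their change in bond order at the transition state. As to the position of the saddle point between the two sides, the blind forecast that the transition state would be central does not hold: this is a late transition state.

The energies remain. The balance of the two sides is a -10.8 kcal/mol reaction energy. The way back from the product meets a 59.5 kcal/mol reverse barrier above the product. In the forward direction the calculation gives a 48.7 kcal/mol barrier above the separate reactants, and the blind forecast of 45.0 kcal/mol for the barrier came out 3.7 kcal/mol too low.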